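Notes to self on the hydrogen shift in `N#C[C@H]1CN=CN1`. On seeing the structures, the forecaster thought of a hydrogen hopping between two neighbouring ring atoms. Here is the labelled reaction for reference: `N#C[C@@H]1N[CH:8]=[N:1][CH2:6]1>>N#C[C@@H]1N[CH+:8][NH:1][CH-:6]1`.

What the drawing says. The ring has five atoms. C6 is a saturated ring carbon and it is bonded directly to N1. N1 is drawn with a double bond to C8, and C8 also carries the other ring nitrogen. H6 starts on C6. In this step C6-H6 breaks and N1-H6 forms. The reacting atoms C6, N1 and H6 make a ring of three atoms at the saddle point. In the drawn product C8 bears a formal positive charge and C6 a formal negative charge, and N1-C8 drops to a single bond.

Now the forecast, kept short. The forecaster pictured H6 bridging the two atoms that it travels between. It reasoned that such a bridging arrangement across a short single bond should be costly. The forecaster judged that the charge-separated product would lie high above the neutral reactant, and it thought that the absence of any surrounding medium would make this worse. It reasoned that the second ring nitrogen should help the cationic carbon, and it thought that the cyano group would sit out of reach of the carbanion. From all this the forecaster expected a very high barrier. The forecaster argued that the costly product should push the transition state toward the product side. It therefore expected the bond from carbon to hydrogen to be stretched past its normal length, and it expected the bond from nitrogen to hydrogen to be largely made already.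

Then the calculation, geometry before energy. It starts with C6-H6 measuring 1.10 Å at the reactant end of the path. At the saddle point the calculation gives 1.14 Å for N1-H6 and 1.48 Å for C6-H6 at the transition state. For later comparison, the path ends with N1-H6 measuring 1.01 Å at the product end of the path. The saddle point has a single imaginary frequency of 1564i cm-1. On the motion itself, C6-H6 makes up 72% of the stretching of the two forming and breaking bonds in the imaginary mode, and N1-H6 makes up 28% of the stretching of the two forming and breaking bonds in the imaginary mode. As for the course of the path, along the path the bonds change in one stage.

A convention for the electronic quantities: the bond orders are of Wiberg's kind, in the IAO basis and the charges are IAO charges, at B3LYP-D3(BJ)/def2-SVP. The calculation gives an N1-H6 bond order of 0.57 at the transition state and a C6-H6 bond order of 0.32. The amidine bond is still there with an N1-C8 bond order of 1.51. For how far things have gone, on average the two forming and breaking bonds stand at 65% of their change in bond order.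

Charges next, atom by atom. On the carbon the calculation gives a charge of -0.13 e on C6 at the reactant end of the path and a charge of -0.29 e on C6 at the transition state. The migrating hydrogen has a charge of 0.14 e on H6 at the reactant end of the path and a charge of 0.30 e on H6 at the transition state. The nitrogen has a charge of -0.33 e on N1 at the reactant end of the path and a charge of -0.30 e on N1 at the transition state.

Now the energies need a convention too: energies are given in electronic energy at ωB97M-V/def2-TZVP//B3LYP-D3(BJ)/def2-SVP in the gas phase, unless something else is named, and a barrier is counted from the minimum at the reactant end of the path. For the climb the calculation gives a barrier of 79.6 kcal/mol in electronic energy above the minimum at the reactant end of the path at ωB97M-V/def2-TZVP//B3LYP-D3(BJ)/def2-SVP in the gas phase. From end to end it gives a reaction energy of 47.3 kcal/mol in electronic energy between the minima at the two ends of the path at ωB97M-V/def2-TZVP//B3LYP-D3(BJ)/def2-SVP in the gas phase.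

Verdicts, item by item. On the energy, the blind forecast of 66.0 kcal/mol for the barrier in electronic energy above the minimum at the reactant end of the path at ωB97M-V/def2-TZVP//B3LYP-D3(BJ)/def2-SVP in the gas phase came out 13.6 kcal/mol too low. On where the saddle point sits along the path, the blind forecast that the transition state would be late holds: the transition state is late. On the new bond, the blind forecast of 1.25 Å for N1-H6 at the transition state came out 0.11 Å too long, which counts as a hit. On the old bond, the forecast of 1.40 Å for C6-H6 came out 0.08 Å too short, which counts as a hit.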